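In the step `[CH:2](COc1[c:7]coc1C(/C=C/c1ccc(cc1)Br)=O)=[CH2:3]>>c1[c:7]2c(OC[C@H:2]2[CH2:3])c(o1)C(=O)/C=C/c1ccc(cc1)Br`, how high is the barrier for the radical carbon C7 to bond to the allyl group held on the neighbouring ring carbon? In kind, the step is a closure of a five-membered ring by an aryl radical at an allyl group.

In the reactant, C7 carries the unpaired electron and bears no substituent. The ring carbon beside it holds an oxygen atom, and that oxygen is joined through a methylene group to C2, which is double-bonded to the terminal carbon C3. The next ring carbon carries the ketone, whose chain holds a carbon-carbon double bond and a bromophenyl ring; none of these atoms is labelled as reacting. One bond must form, C2-C7, and no drawn bond breaks. C3-C2 drops to a single bond, and in the product the unpaired electron stands on C3, the methylene carbon outside the new ring.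

How far apart are C2 and C7 at the saddle point, and how long is C3-C2 there? The computed structure shows C2-C7 of length 2.25 Å at the transition state and C3-C2 at 1.35 Å at the saddle. Beside these stand C3-C2 at 1.32 Å at the reactant end and C3-C2 at 1.48 Å at the path's product end. The bond that closes the ring comes to C2-C7 at 1.51 Å at the path's end.

How high, then, is the barrier, and where does the step finish? The neural network potential OrbMol v2 gave both energies and geometries. The scale is gas-phase free energy (1 atm, 298 K, low modes after Grimme), from the starting minimum. Ring closure at C2-C7 meets a 3.4 kcal/mol barrier. The step comes with a -32.6 kcal/mol reaction energy, between the two end minima. A single initial conformer underlies the barrier. The potential mimics ωB97M-V with def2-TZVPD.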